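Which groups sit on or next to the reacting atoms of `C[N+:6](=[CH2:7])[N-:5]C(=O)C(F)(F)F.Cl[C:1]#[CH:2]>>C[N:6]1[CH2:7][CH:2]=[C:1](Cl)[N:5]1C(=O)C(F)(F)F`?

As drawn, from left to right, this step is a 1,3-dipolar cycloaddition of an azomethine imine to an alkyne.

What does the azomethine imine carry? C7 is a methylene end, with two hydrogens, and a double bond joins it to N6. N6 carries a methyl group and a positive formal charge, and it is also bonded to N5. N5 carries a negative formal charge and a trifluoroacetyl group: the carbonyl carbon of that group stands directly on N5, and the three fluorines sit on the next carbon along. The reacting part of this molecule is thus the chain C7, N6, N5, with a reacting atom at each end.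

What does the alkyne carry? A triple bond joins C1 and C2. C1 carries the chlorine and C2 carries the hydrogen.

Which atoms become bonded? Two bonds form. C7-C2 joins the methylene end to the carbon with the hydrogen. N5-C1 joins the nitrogen with the trifluoroacetyl group to the carbon with the chlorine.

What becomes of the bonds already there? C7-N6 drops to a single bond. C2-C1 drops to a double bond. No bond breaks in the structures as drawn.

What is new in the product? The product `C[N:6]1[CH2:7][CH:2]=[C:1](Cl)[N:5]1C(=O)C(F)(F)F` holds a five-membered ring of two nitrogens and three carbons, and it carries no formal charges. Within that ring, C1 now bears the chlorine on a carbon-carbon double bond, and C2 bears its hydrogen on the same double bond. C7 is now a ring methylene, N6 keeps its methyl group, and N5 keeps its trifluoroacetyl group.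

B3LYP-D3(BJ)/def2-SVP, gas phase, for energies, geometries and harmonic frequencies alike; in this class two molecules meet at the saddle point, and both barriers count from the separated molecules. The energy that vibrations keep at absolute zero, the zero-point energy, differs between starting point and saddle point: that difference is added. The barrier goes from 7.5 kcal/mol in electronic energy to 8.1 kcal/mol with zero-point energy: by +0.6 kcal/mol. 54 reactions of the class are counted: their median correction is +1.0 kcal/mol, and four of five run from +0.7 kcal/mol to +1.2 kcal/mol. A margin of 0.3 kcal/mol around the electronic barrier plus 1.0 kcal/mol took in at least four in five of these reactions: keep it for a further reaction. 7.5 kcal/mol plus 1.0 kcal/mol makes 8.5 kcal/mol; computed: 8.1 kcal/mol; the gap, 0.4 kcal/mol, lies outside the margin.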